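`C[N+:6](C)(C)[N-:9][C:4](=[O:3])[c:1]1cccc(F)c1`

One bond to make, C1-N9, and two to break, C1-C4 and N9-N6: that is the job in `C[N+:6](C)(C)[N-:9][C:4](=[O:3])[c:1]1cccc(F)c1>>C[N:6](C)C.Fc1ccc[c:1]([N:9]=[C:4]=[O:3])c1`. As drawn, from left to right, this step is a Curtius-type rearrangement of an N-acyl aminimide, the carbon group passing from the acyl carbon to nitrogen as the tertiary amine leaves.

On the left, N6 carries three methyl groups and a formal plus charge, and N9 next to it carries a formal minus charge. N9 is also bonded to C4, the carbonyl carbon, which holds O3 and the ring carbon C1. The ring has a fluorine meta to C1. On the right, the tertiary amine stands alone with N6 as its nitrogen, C1 is bonded to N9, and C4-N9 rises to a double bond. The formal charges on N6 and N9 are gone on the right. C4 is bonded to three atoms on the left, N9, O3 and C1, and to two on the right, N9 and O3. N9 has two neighbours on each side: N6 and C4 on the left, C1 and C4 on the right. So the ring has to trade C4 for N9 as its partner at C1, and N6 has to part from N9.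

A synthetic chemist reading this wants to know what the move costs and how the three bonds share the work. For the numbers, energies are given in electronic energy at B3LYP-D3(BJ)/def2-SVP in the gas phase, unless something else is named, and a barrier is counted from the minimum at the reactant end of the path. Also, by bond order is meant the Wiberg bond order in the IAO basis, by charge the IAO charge.

Watch C1, N9 and N6. In the calculation, 2% into the stretch of the path in which the bonds change, the electronic energy at B3LYP-D3(BJ)/def2-SVP in the gas phase stands at 13.4 kcal/mol above the minimum at the reactant end of the path; C1-N9 is 2.32 Å long (bond order 0.03), C1-C4 is 1.55 Å long (0.90), N9-N6 is 1.57 Å long (0.88).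

Where does the transition state lie? The transition state comes at 42% of the stretch of the path in which the bonds change. How high is the climb to that point? The calculation puts it at a barrier of 35.9 kcal/mol in electronic energy above the minimum at the reactant end of the path at B3LYP-D3(BJ)/def2-SVP in the gas phase. Alongside stands a barrier of 39.6 kcal/mol in electronic energy above the minimum at the reactant end of the path at ωB97M-V/def2-TZVP//B3LYP-D3(BJ)/def2-SVP in the gas phase.

How far have the three bonds moved by then? The three forming and breaking bonds have made 49% of their change in bond order at the transition state, on average: by that measure (under 40% early, over 60% late) it is central; where it lies on the way, in per cent of the stretch, is another measure. Look again at N9-N6 and C1-N9: 42% into the stretch of the path in which the bonds change, the electronic energy at B3LYP-D3(BJ)/def2-SVP in the gas phase stands at 35.9 kcal/mol above the minimum at the reactant end of the path; C1-N9 is 1.89 Å long (bond order 0.39), C1-C4 is 1.66 Å long (0.60), N9-N6 is 2.17 Å long (0.26).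

The point at 42% of that stretch is not the path's end: its energy stands 62.7 kcal/mol above the minimum at the product end of the path. The step has a reaction energy of -26.8 kcal/mol in electronic energy between the minima at the two ends of the path at B3LYP-D3(BJ)/def2-SVP in the gas phase.

Do the bonds change together or one after the other? Along the path C1-N9 lags behind N9-N6, and along the path N9-N6 changes before C1-C4. Where along the stretch does each bond reach its midpoint? N9-N6 is half changed at 31% of the stretch of the path in which the bonds change; C1-C4 is half changed at 49% of that stretch; C1-N9 is half changed at 50% of that stretch. Which bond has moved furthest at the saddle point? At the transition state, N9-N6 is further along than C1-N9, and at the transition state, N9-N6 is further along than C1-C4.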